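`CC(=O)[C:9]#[N+:2][O-:1].C[C:6]#[C:3]C=O`

The ring of atoms in which the bonds change is C9, N2, O1, C3 and C6, five atoms at the saddle point of `CC(=O)[C:9]#[N+:2][O-:1].C[C:6]#[C:3]C=O>>CC(=O)[c:9]1[n:2][o:1][c:3](C=O)[c:6]1C`. As drawn, from left to right, this step is a 1,3-dipolar cycloaddition of a nitrile oxide to an alkyne.

Start with the nitrile oxide, `CC(=O)[C:9]#[N+:2][O-:1]`. Its reacting chain is three atoms long: C9 is triple-bonded to N2, and N2 is singly bonded to O1. N2 carries the formal plus charge and O1 the formal minus charge. C9 has one further substituent, an acetyl group, joined through its carbonyl carbon.

The alkyne is `C[C:6]#[C:3]C=O`, a chain of four carbons that ends in an aldehyde. Its triple bond joins C6 and C3. C6 bears a methyl group and C3 bears a formyl group, and neither alkyne carbon has a hydrogen. The two ends of the triple bond carry different groups, and the drawn product has one particular pairing of the ends.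

Two bonds form. C9-C6 joins the nitrile oxide carbon to the methyl-bearing alkyne carbon, and O1-C3 joins the oxygen to the formyl-bearing carbon. C6-C3 drops to a double bond in the Kekulé drawing of the product, and C9-N2 drops to a double bond in that same drawing. N2-O1 is drawn as a single bond on both sides. The acetyl carbonyl and the formyl carbonyl are on the list of changing bonds nowhere.

The product `CC(=O)[c:9]1[n:2][o:1][c:3](C=O)[c:6]1C` is a neutral five-membered ring with O1 between N2 and C3, and with the acetyl group on C9, the methyl group on C6 and the formyl group on C3.

In this class two molecules meet at the saddle point; level, geometries and harmonic frequencies: B3LYP-D3(BJ)/def2-SVP; ideal gases, 298.15 K, 1 atm each; barriers count from the separated molecules. The Gibbs free energy of activation is the electronic barrier plus the changes in zero-point energy and thermal enthalpy, plus the entropy term, which is minus the temperature times the change in entropy. 8.1 kcal/mol in electronic energy, 22.2 kcal/mol in free energy: a correction of +14.1 kcal/mol. By itself the entropy term is +13.7 kcal/mol: two molecules that moved freely are one unit at the saddle point, and that motion is now vibration. 118 reactions counted for the class: a median correction of +13.4 kcal/mol, four in five between +11.8 kcal/mol and +15.2 kcal/mol; here it lies inside that range. Adding 13.4 kcal/mol to the electronic barrier of each of these reactions gave the one in free energy to within 1.8 kcal/mol in at least four cases in five: the margin to keep. This reaction's own sum, 21.5 kcal/mol, misses the computed 22.2 kcal/mol by 0.7 kcal/mol: inside the margin.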